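Student: In what sequence do the bonds change when `CCCONC=O` falls apart into `CCC=O` and `[H]/N=[O+]/[CH2-]`, and how high is the barrier?

Start with what the drawing tells you; the labelled reactant is `C[CH2:2][CH2:3][O:5][NH:1][CH:4]=O`. The nitrogen N1 carries one hydrogen and sits between the oxygen O5 and the formyl carbon C4, which bears its own carbonyl oxygen and a hydrogen. On the other side of O5 comes the methylene C3, then the methylene C2, then a methyl group. Trace C4, N1, O5, C3, C2 and you have the five atoms that make up the ring of the transition state. Going to the products, C2-C4 forms, C3-C2 breaks and N1-C4 breaks. C2 leaves with its methyl group and the formyl group. What remains is the three-atom chain of C3, O5 and N1, drawn with a negative formal charge on C3 and a positive one on O5.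

A forecaster who saw only these structures tried to answer your question. The forecaster reasoned that the reactant is a stable molecule and that the charge-separated fragment lies high in energy, so the transition state should be late. It expected N1-C4 to stretch first while C4 swings toward C2. The forecaster thought that C3-C2 would only be weakened at that time and would give way once the new carbon-carbon bond is largely there. To the forecaster this meant a single saddle point with two stages. For the barrier, the forecaster argued that two bonds would have to be paid for, and that the new carbon-carbon bond would refund only part of the cost.

Now walk along the path. Two conventions before any number. On the energies: unless something else is named, an energy here is an electronic energy at B3LYP-D3(BJ)/def2-SVP in the gas phase, and a barrier is counted from the minimum at the reactant end of the path. On the bonds: the bond orders are of Wiberg's kind, in the IAO basis.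

Look at where the five ring atoms stand at the start of the stretch, and compare the three changing bonds with one another: at 1% of the stretch of the path in which the bonds change the electronic energy at B3LYP-D3(BJ)/def2-SVP in the gas phase is 43.8 kcal/mol above the minimum at the reactant end of the path, with C2-C4 at 2.47 Å (bond order 0.04), C3-C2 at 1.81 Å (0.92), N1-C4 at 1.39 Å (1.15).

Next, go to the middle of the stretch and ask the same of the same three bonds. There the calculation finds that at 50% of that stretch the energy is 98.1 kcal/mol, with C2-C4 at 1.76 Å (bond order 0.74), C3-C2 at 2.49 Å (0.18), N1-C4 at 1.56 Å (0.80).

Where on this stretch is the top? The calculation says that the transition state comes at 46% of the stretch of the path in which the bonds change. On the position: the blind forecast that the transition state would be late does not hold: judged by how far the bond changes have come, the transition state is central.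

Now your question about the sequence. For the amide bond the calculation shows that N1-C4 is half changed at 68% of the stretch of the path in which the bonds change, and for the chain bond that C3-C2 is half changed at 34% of that stretch. On the sequence: the blind forecast that N1-C4 would change before C3-C2 along the path does not hold: along the path C3-C2 changes before N1-C4. For the new bond, along the path C2-C4 changes before N1-C4. On the shape of the path: the blind forecast that the path would run in two stages does not hold: along the path the bonds change in one stage.

That leaves the height. At the top of the path the calculation gives a barrier of 98.7 kcal/mol in electronic energy above the minimum at the reactant end of the path at B3LYP-D3(BJ)/def2-SVP in the gas phase. A second functional on the same geometries gives a barrier of 101.2 kcal/mol in electronic energy above the minimum at the reactant end of the path at ωB97M-V/def2-TZVP//B3LYP-D3(BJ)/def2-SVP in the gas phase. On the height: the blind forecast of 85.0 kcal/mol for the barrier in electronic energy above the minimum at the reactant end of the path at B3LYP-D3(BJ)/def2-SVP in the gas phase was 13.7 kcal/mol too low.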